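The bonds at issue in `C[C@@H:6]1[O:3][CH:5]=[C:9]1[N+](=O)[O-]>>C/[CH:6]=[C:9](\[N+](=O)[O-])[CH:5]=[O:3]` are O3-C6, which has to break, and three that remain and change their order: O3-C5, C9-C6 and C5-C9. The step drawn here, read from left to right, is a four-electron ring opening of a 2H-oxete. The reactant has a four-membered ring of one oxygen and three carbons. Going round it, O3 is joined to C5, C5 to C9 by the ring's one double bond, C9 to C6, and C6 back to O3. C5 carries a single hydrogen. C9 carries the nitro group, attached through its nitrogen, and no hydrogen. C6 is the saturated ring carbon: it carries a methyl group and a hydrogen, and with O3 and C9 as its other two neighbours it is a stereocentre, drawn as one enantiomer. The nitro group has a formal plus charge on nitrogen and a formal minus charge on one oxygen, and the molecule as a whole is neutral. O3-C6 breaks, and the ring opens. O3-C5 rises to a double bond, C9-C6 rises to a double bond, and C5-C9 drops to a single bond. Nothing joins the molecule and nothing leaves it, and the two sides are isomers. The product is an open-chain unsaturated aldehyde: C5 is now the aldehyde carbon, with O3 as its carbonyl oxygen, and the stereocentre at C6 is gone. The new carbon-carbon double bond has a defined geometry as drawn, with the methyl group and the nitro group on the same side of it. Counted from the reactant at its lowest located minimum: electronic energies, gas phase, geometries from B3LYP-D3(BJ)/def2-SVP throughout. At B3LYP-D3(BJ)/def2-SVP this step's barrier is 19.0 kcal/mol, at ωB97M-V/def2-TZVP 22.3 kcal/mol: a move by +3.3 kcal/mol. Over 206 steps of the class, computed alike, that change has a median of +3.3 kcal/mol; its middle eight tenths run from +2.5 kcal/mol to +4.7 kcal/mol: this step lies inside that span. The barrier at B3LYP-D3(BJ)/def2-SVP with the class's median added came within 1.4 kcal/mol of the barrier at ωB97M-V/def2-TZVP in eight of ten or more of these steps: allow for as much on a next step of the class. Held against this step: the sum, 22.3 kcal/mol, lies 0.0 kcal/mol from the barrier at ωB97M-V/def2-TZVP, 22.3 kcal/mol: inside the allowance.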